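The question is how high the barrier of the step `C=C[N:3]=[N+:2]=[N-:5].Fc1c(F)c(F)c([C:8]#[CH:1])c(F)c1F>>C=C[n:3]1[n:2][n:5][c:8](-c2c(F)c(F)c(F)c(F)c2F)[cH:1]1` stands at each level of theory, and how far that number differs from level to level.

Two bonds have to be made, N3-C1 and N5-C8, and the drawing has none that breaks outright. N3 is the azide nitrogen that carries the vinyl group, and N5 is the terminal nitrogen of the azide. C1 is the alkyne carbon that bears hydrogen, and C8 is the alkyne carbon that bears the pentafluorophenyl ring. Closing both bonds joins N3, N2, N5, C8 and C1 into a five-membered ring, with the vinyl group on N3 and the fluorinated ring on C8. The step drawn here, read from left to right, is a 1,3-dipolar cycloaddition of an azide to an alkyne.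

The saddle point and the minima on both sides were optimised at B3LYP-D3(BJ)/def2-SVP, and every other level here is a single point on those geometries. How high is the saddle point, then, and what lies between the two sides of the step? Here the level is B3LYP-D3(BJ)/def2-SVP in the gas phase, energies are told in electronic energy and a barrier is measured from the separated molecules, save where something else is named.

The geometry's own level has a barrier that comes to 14.6 kcal/mol above the separated molecules, in electronic energy at B3LYP-D3(BJ)/def2-SVP in the gas phase. Three of the single points share a functional and differ in basis set. The first of them yields a barrier that comes to 18.7 kcal/mol above the separated molecules, in electronic energy at M06-2X/6-31G(d)//B3LYP-D3(BJ)/def2-SVP in the gas phase. The second brings a barrier that comes to 20.2 kcal/mol above the separated molecules, in electronic energy at M06-2X/6-311+G(d,p)//B3LYP-D3(BJ)/def2-SVP in the gas phase. The third returns a barrier that comes to 22.8 kcal/mol above the separated molecules, in electronic energy at M06-2X/def2-TZVP//B3LYP-D3(BJ)/def2-SVP in the gas phase. The remaining single point, with another functional, has a barrier that comes to 20.3 kcal/mol above the separated molecules, in electronic energy at ωB97M-V/def2-TZVP//B3LYP-D3(BJ)/def2-SVP in the gas phase.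

Now the two ends of the path. The geometry's own level has a reaction energy that comes to -72.0 kcal/mol between the separate, relaxed molecules of the two sides, in electronic energy at B3LYP-D3(BJ)/def2-SVP in the gas phase. The single points in the same order start with a reaction energy that comes to -78.0 kcal/mol between the separate, relaxed molecules of the two sides, in electronic energy at M06-2X/6-31G(d)//B3LYP-D3(BJ)/def2-SVP in the gas phase. Next stands a reaction energy that comes to -71.6 kcal/mol between the separate, relaxed molecules of the two sides, in electronic energy at M06-2X/6-311+G(d,p)//B3LYP-D3(BJ)/def2-SVP in the gas phase. The third entry is a reaction energy that comes to -69.1 kcal/mol between the separate, relaxed molecules of the two sides, in electronic energy at M06-2X/def2-TZVP//B3LYP-D3(BJ)/def2-SVP in the gas phase. The remaining single point has a reaction energy that comes to -72.3 kcal/mol between the separate, relaxed molecules of the two sides, in electronic energy at ωB97M-V/def2-TZVP//B3LYP-D3(BJ)/def2-SVP in the gas phase.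

How far does each barrier lie from that of the geometry's own level? Taking the levels in the same order, from B3LYP-D3(BJ)/def2-SVP to M06-2X/6-31G(d)//B3LYP-D3(BJ)/def2-SVP the barrier, counted from the separated molecules, rises by 4.1 kcal/mol; both barriers are in electronic energy in the gas phase. For the second basis set, from B3LYP-D3(BJ)/def2-SVP to M06-2X/6-311+G(d,p)//B3LYP-D3(BJ)/def2-SVP the barrier, counted from the separated molecules, rises by 5.6 kcal/mol; both barriers are in electronic energy in the gas phase. For the third, from B3LYP-D3(BJ)/def2-SVP to M06-2X/def2-TZVP//B3LYP-D3(BJ)/def2-SVP the barrier, counted from the separated molecules, rises by 8.2 kcal/mol; both barriers are in electronic energy in the gas phase. Finally, with the other functional, from B3LYP-D3(BJ)/def2-SVP to ωB97M-V/def2-TZVP//B3LYP-D3(BJ)/def2-SVP the barrier, counted from the separated molecules, rises by 5.7 kcal/mol; both barriers are in electronic energy in the gas phase.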